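`Fc1ccccc1/[CH:7]=[CH:9]\[O:3][CH2:4][C:5]#[CH:6]`

The forecaster's first thought would go to the ether oxygen O3 and the two unsaturated arms that it carries. The reaction as drawn is `Fc1ccccc1/[CH:7]=[CH:9]\[O:3][CH2:4][C:5]#[CH:6]>>Fc1ccccc1[C@H:7]([CH:6]=[C:5]=[CH2:4])[CH:9]=[O:3]`. As drawn, from left to right, this step is a propargyl Claisen-type [3,3]-sigmatropic rearrangement to an allene. In the reactant, O3 is bonded to C9 of the double bond C7-C9, and C7 bears the benzene ring with its fluorine. On its other side O3 is bonded to the methylene carbon C4, which carries the triple bond C5-C6. The atoms C7, C9, O3, C4, C5 and C6 make a chain of six, and its two ends are the atoms that join. The drawing demands that C7-C6 forms and O3-C4 breaks. Along the chain, C9-O3 rises to a double bond and C7-C9 drops to a single bond. In the other arm, C4-C5 rises to a double bond and C5-C6 drops to a double bond.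

The forecaster pictured all six atoms moving in a single step. It reasoned that the fluorinated ring would have to twist partly out of conjugation as C7 becomes tetrahedral, and that this would cost a little. It reasoned too that the linear carbon C6 should resist bonding, because a new bond there would distort the triple bond. The forecaster judged that both effects should push the barrier up. It concluded that the barrier should be that of a thermal aliphatic shift with an alkyne end. The forecaster expected the breaking of O3-C4 to run ahead of the making of C7-C6. It argued that the aryl group at C7 would favour a dissociative character, so the breaking bond should be clearly stretched and the forming bond should stay long. The forecaster concluded that the transition state would be central, since both bonds should be partly made and partly broken.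

The energies come next: unless something else is named, an energy here is an enthalpy at ωB97M-V/def2-TZVP on geometries from B3LYP-D3(BJ)/def2-SVP in the gas phase, and a barrier is counted from the reactant at its lowest located minimum. The calculation gives a barrier in enthalpy above the reactant at its lowest located minimum at ωB97M-V/def2-TZVP//B3LYP-D3(BJ)/def2-SVP in the gas phase that comes to 29.9 kcal/mol. The blind forecast of 30.0 kcal/mol for the barrier in enthalpy above the reactant at its lowest located minimum at ωB97M-V/def2-TZVP//B3LYP-D3(BJ)/def2-SVP in the gas phase came out 0.1 kcal/mol too high, which counts as a hit. The step as a whole has a reaction energy in enthalpy between the separate, relaxed molecules of the two sides at ωB97M-V/def2-TZVP//B3LYP-D3(BJ)/def2-SVP in the gas phase that comes to -20.3 kcal/mol.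

Now the geometry of the two bonds that change as drawn. For the breaking bond, the optimised structures have O3-C4 at 1.42 Å at the reactant end of the path and then O3-C4 at 1.91 Å at the transition state. The forecast of 1.90 Å for O3-C4 came out 0.01 Å too short, which counts as a hit. For the forming bond, the computed path has C7-C6 at 1.52 Å at the product end of the path against C7-C6 at 2.34 Å at the transition state. The forecast of 2.30 Å for C7-C6 came out 0.04 Å too short, which counts as a hit. The saddle point itself carries a single imaginary frequency of 416i cm-1. C7-C6 makes up 47% of the stretching of the two forming and breaking bonds in the imaginary mode, and O3-C4 makes up 53% of the stretching of the two forming and breaking bonds in the imaginary mode.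

How far have the bonds come? Bond orders are Wiberg bond orders in the IAO basis and charges are IAO charges, at B3LYP-D3(BJ)/def2-SVP. The two bonds in question stand at a bond order of 0.25 for C7-C6 at the transition state and a bond order of 0.44 for O3-C4. Around O3 and C9 the calculation has a bond order of 1.39 for C9-O3 and a bond order of 1.45 for C7-C9. The other arm has a bond order of 1.39 for C4-C5 and a bond order of 2.48 for C5-C6. The oxygen carries -0.32 e on O3 at the reactant end of the path and then -0.41 e on O3 at the transition state. The methylene carbon carries -0.05 e on C4 at the reactant end of the path and then -0.14 e on C4 at the transition state. C7-C6 stands at 26% of its change in bond order, and O3-C4 stands at 53% of its change in bond order. The pair has a synchronicity of 0.66 at the transition state. On average the two forming and breaking bonds stand at 40% of their change in bond order at the transition state. The blind forecast that the transition state would be central does not hold: the saddle point is early.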